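The question: for `[CH:6]#[N+:8][NH-:3].Cc1ccc([C:9]#[C:2]C)cc1>>Cc1ccc(-[c:9]2[nH:3][n:8][cH:6][c:2]2C)cc1`, how high is the barrier, how long are the two forming bonds at the transition state, and what does that transition state look like?

The forecaster saw only the structures, the bonds that change, the level and the medium; it saw no number from the calculation. Partner A is `[CH:6]#[N+:8][NH-:3]`, which bears N3, C6 and N8, and partner B is `C[C:2]#[C:9]c1ccc(C)cc1`, which bears C2 and C9. In partner A, N8 stands between C6 and N3, with the positive formal charge on N8 and the negative one on N3. In partner B, a triple bond joins C2 to C9. C2 carries a methyl group and C9 a para-tolyl ring. Two bonds form, C6-C2 and N3-C9. The product holds a five-membered ring. As drawn, from left to right, this step is a 1,3-dipolar cycloaddition of a nitrile imine to an alkyne.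

The forecaster reasoned that the aryl ring should polarise the triple bond and make partner B more reactive than an alkyne with two alkyl groups. The forecaster reasoned that C6 should be the more nucleophilic end of partner A and should reach C2 first. The forecaster thought that the methyl group on C2 would add a small cost. The forecaster argued that N3 would have to approach the aryl-bearing C9. The forecaster thought that the conjugation of the aryl ring would want to survive as long as possible. The forecaster concluded that N3-C9 should lag clearly behind C6-C2 at the transition state. The forecaster expected C6-C2 to be the shorter of the two forming bonds.

The forecaster judged the step to be strongly exergonic because two sigma bonds and a new ring would be made. The forecaster inferred that the transition state should lie early on the path with both forming bonds still long. The forecaster thought that lost residual rotations and the distortion of both partners would add to the free energy. The forecaster judged partner A to be among the more reactive partners of its kind. The forecaster guessed a barrier above the complex from these considerations.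

Now the calculation, beginning with the geometry. The path runs in one stage. The closed ring gives the yardstick for the distances: it has C6-C2 measuring 1.42 Å at the product end of the path and N3-C9 measuring 1.37 Å. The optimised structure on the way there has C6-C2 measuring 2.31 Å at the transition state. The forecast of 2.20 Å for C6-C2 is 0.11 Å shorter than the calculated value and counts as a hit. Across the other gap, the same structure shows N3-C9 measuring 2.47 Å. The forecast of 2.45 Å for N3-C9 is 0.02 Å shorter than the calculated value and counts as a hit.

By bond order is meant the Wiberg bond order in the IAO basis, by charge the IAO charge, at B3LYP-D3(BJ)/def2-SVP. For the forming pair, the bond order of N3-C9 at the transition state, 0.17, is smaller than that of C6-C2, 0.24. The skeletons of the partners carry N8-N3 with a bond order of 1.50 at the transition state, C6-N8 with a bond order of 2.13 and C2-C9 with a bond order of 2.51. As a share of the whole change, C6-C2 has made 18% of its change in bond order, and N3-C9 has made 14% of its change in bond order. Compared with each other, at the transition state, C6-C2 and N3-C9 are about equally far along. Counted for the pair, the two forming bonds have made 16% of their change in bond order on average at the transition state. On the look of the saddle point, the blind forecast that the transition state would be early holds: this is an early transition state.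

Charge is the next property to read, atom by atom. The nitrogen terminus has -0.40 e on N3 at the reactant end of the path beside -0.35 e on N3 at the transition state. The carbon terminus of partner A has -0.23 e on C6 at the reactant end of the path beside -0.15 e on C6 at the transition state. On partner B, the alkyne carbon with the methyl group has -0.05 e on C2 at the reactant end of the path beside -0.05 e on C2 at the transition state. Its neighbour with the aryl ring has -0.07 e on C9 at the reactant end of the path beside -0.06 e on C9 at the transition state. For the frontier orbitals of the separated partners, the gap from the HOMO of partner A to the LUMO of partner B at B3LYP-D3(BJ)/def2-SVP, 5.8 eV, is larger than the gap from the HOMO of partner B to the LUMO of partner A at B3LYP-D3(BJ)/def2-SVP, 5.3 eV.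

Energies complete the answer. What follows is free energy (low modes after Grimme, 1 M) at ωB97M-V/def2-TZVP on geometries from B3LYP-D3(BJ)/def2-SVP in the gas phase, with each barrier counted from the complex of the two partners, wherever nothing else is named. Across the whole step, the calculation arrives at a reaction energy of -94.5 kcal/mol at ωB97M-V/def2-TZVP//B3LYP-D3(BJ)/def2-SVP in the gas phase, in free energy (low modes after Grimme, 1 M), between the minima at the two ends of the path. The remaining question is the height of the saddle point. On the geometries optimised at B3LYP-D3(BJ)/def2-SVP, the saddle point's and those of the minima on both sides, the barrier in free energy (low modes after Grimme, 1 M) above the complex of the two partners in the gas phase comes to 16.6 kcal/mol at B3LYP-D3(BJ)/def2-SVP, 17.2 kcal/mol at B3LYP-D3(BJ)/def2-TZVP, 17.1 kcal/mol at M06-2X/6-31G(d), 16.3 kcal/mol at PBE0-D3(BJ)/def2-TZVP and 17.6 kcal/mol at ωB97M-V/def2-TZVP. The blind forecast of 19.0 kcal/mol for the barrier in free energy (low modes after Grimme, 1 M) above the complex of the two partners at ωB97M-V/def2-TZVP//B3LYP-D3(BJ)/def2-SVP in the gas phase lies 1.4 kcal/mol over the calculated value and counts as a hit.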